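Drawn as `COC(=O)C[N+:9](=[CH2:4])[O-:2].C[CH:5]=[CH2:1]>>COC(=O)C[N:9]1[CH2:4][CH2:1][C@@H:5](C)[O:2]1`, the reaction joins the two ends of a dipole to the two alkene carbons of propene. C4 carries two hydrogens, O2 carries the formal negative charge, and N9 stands between them with the formal positive charge. C4-C1 forms and O2-C5 forms, closing a ring of five atoms that contains N9. C5 bears the methyl group of propene. The one change sits on N9, an atom that takes no new bond and stands next to both C4 and O2. In the nitrone above, N9 bears a (methoxycarbonyl)methyl group, attached through a saturated carbon; in the phenyl member, `C=[N+]([O-])c1ccccc1`, it bears a benzene ring.

The forecaster reasoned that the phenyl ring would be conjugated with the dipole and that this delocalization would be partly lost on the way to the transition state. The ester of the other member should exert only an inductive pull, with no such conjugation to give up. The forecaster concluded that the (methoxycarbonyl)methyl member would have the lower barrier, and that the loss of conjugation would be the main effect behind a noticeable gap.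

Energies are given in electronic energy at ωB97M-V/def2-TZVP//B3LYP-D3(BJ)/def2-SVP in the gas phase and a barrier is counted from the separated molecules, unless something else is named. The members are compared by their endo transition states, and the exo ones are left out. The blind forecast that the (methoxycarbonyl)methyl member would have the lower barrier does not hold: the barrier in electronic energy above the separated molecules at ωB97M-V/def2-TZVP//B3LYP-D3(BJ)/def2-SVP in the gas phase for the (methoxycarbonyl)methyl member, 12.1 kcal/mol, is higher than that for the phenyl member, 10.4 kcal/mol. On the size of the gap, the blind forecast of 2.0 kcal/mol for the gap by which the (methoxycarbonyl)methyl member would lie below the other, both barriers taken in electronic energy above the separated molecules at ωB97M-V/def2-TZVP//B3LYP-D3(BJ)/def2-SVP in the gas phase, came out 3.7 kcal/mol too large. Set side by side in the calculation, the barrier in electronic energy above the separated molecules at ωB97M-V/def2-TZVP//B3LYP-D3(BJ)/def2-SVP in the gas phase of the (methoxycarbonyl)methyl member lies 1.7 kcal/mol above that of the phenyl member.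

Next come the two transition states. The optimised structures show 2.19 Å for C4-C1 and 2.19 Å for O2-C5 at the transition state of the (methoxycarbonyl)methyl member, and 2.19 Å for C4-C1 and 2.25 Å for O2-C5 at the transition state of the phenyl member. Start with O2-C5, the forming bond at the oxygen end of the dipole. O2-C5 at the transition state of the phenyl member, 2.25 Å, is longer than that bond at the transition state of the (methoxycarbonyl)methyl member, 2.19 Å. Charges are IAO charges and bond orders are Wiberg bond orders in the IAO basis, at B3LYP-D3(BJ)/def2-SVP. The two members are about the same in the C4-C1 distance, the charge on C4, the charge on O2, the charge on C1 and the charge on C5, all at the transition state. The transition state is early in both members.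

The step ends in the ring `COC(=O)CN1CC[C@@H](C)O1` or its phenyl counterpart `C[C@H]1CCN(c2ccccc2)O1`, and the reaction energy in electronic energy between the separate, relaxed molecules of the two sides at ωB97M-V/def2-TZVP//B3LYP-D3(BJ)/def2-SVP in the gas phase for the phenyl member, -40.5 kcal/mol, is lower than that for the (methoxycarbonyl)methyl member, -38.3 kcal/mol. The level used for the geometries has its own pair of barriers, and the barrier in electronic energy above the separated molecules at B3LYP-D3(BJ)/def2-SVP in the gas phase for the phenyl member, 4.5 kcal/mol, is lower than that for the (methoxycarbonyl)methyl member, 6.5 kcal/mol.

Does the O2-C5 distance at the transition state go along with the barrier here?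

In this pair the lower barrier in electronic energy above the separated molecules at ωB97M-V/def2-TZVP//B3LYP-D3(BJ)/def2-SVP in the gas phase goes with the longer O2-C5 distance at the transition state.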